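The question is which bonds change in `C[c:7]1[n:8][n:3](C(F)(F)F)[c:5](=O)[o:1]1>>C[C:7]#[N+:8][N-:3]C(F)(F)F.O=[C:5]=[O:1]`, and how high the barrier of this step stands.

As drawn, from left to right, this step is a loss of carbon dioxide from a 1,3,4-oxadiazol-2(3H)-one to a nitrile imine.

C7-O1 and N3-C5 have to break, and these two are the only bonds that break; no bond forms between atoms that are apart in the reactant. C7-N8 and C5-O1 stay in place and change their order. The reactant `C[c:7]1[n:8][n:3](C(F)(F)F)[c:5](=O)[o:1]1` is a single molecule, a five-membered ring that runs O1, C5, N3, N8, C7 and closes back to O1. C7 carries a methyl group and stands between O1 and N8. N8 carries no substituent and links C7 to N3 through the nitrogen-nitrogen bond, which stays intact. N3 carries the trifluoromethyl group and stands between N8 and C5. C5 carries an exocyclic oxygen, drawn with a double bond, and stands between N3 and O1. O1 carries no substituent. The ring atoms hold no hydrogen; the three hydrogens of the molecule belong to the methyl group on C7.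

Cutting the ring at C7-O1 and at N3-C5 leaves two separate molecules, and neither of them has a ring. One is carbon dioxide `O=[C:5]=[O:1]`, in which C5-O1 rises to a double bond and C5 now has two doubly bonded oxygens. The other is the open-chain nitrile imine `C[C:7]#[N+:8][N-:3]C(F)(F)F`, in which C7-N8 becomes a triple bond. N8 now bears a formal positive charge, and N3 bears a formal negative charge, with the trifluoromethyl group as its one substituent besides N8.

Both barriers count from the reactant at its lowest located minimum, at B3LYP-D3(BJ)/def2-SVP in the gas phase, with geometries and harmonic frequencies of that level; in this class one molecule passes through the saddle point.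

Vibrations keep half a quantum each even at absolute zero: the zero-point energy; its change on the way to the saddle point goes into the barrier.

In electronic energy 50.2 kcal/mol, with zero-point energy 46.8 kcal/mol: this reaction's correction comes to -3.4 kcal/mol.

83 reactions of the class are counted: their median correction is -3.3 kcal/mol, and four of five run from -3.6 kcal/mol to -3.0 kcal/mol.

For a further reaction of the class: its electronic barrier less 3.3 kcal/mol, margin 0.3 kcal/mol: enough in at least four of five counted reactions.

Here: 50.2 kcal/mol less 3.3 kcal/mol leaves 46.9 kcal/mol, against 46.8 kcal/mol computed: 0.1 kcal/mol apart, inside the margin.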